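`[Rh+2:4]<-1<-2<-3<-4(<-[cH]5[cH-]4[cH]1[cH]2[cH]35)(<-[n:7]1c([NH:1]C)c2c(cccc2)cc1-c1ccc(OC)c[cH:5]1)[O:2]C(=[O:6])C`

An isoquinoline sits on rhodium Rh4 through its ring nitrogen N7, with a methylamino group on the carbon to one side of N7 and a methoxyphenyl ring on the carbon to the other side: `[Rh+2:4]<-1<-2<-3<-4(<-[cH]5[cH-]4[cH]1[cH]2[cH]35)(<-[n:7]1c([NH:1]C)c2c(cccc2)cc1-c1ccc(OC)c[cH:5]1)[O:2]C(=[O:6])C>>[Rh+2:4]<-1<-2<-3<-4<-5([c:5]6cc(OC)ccc6-c6cc7c(cccc7)c([NH:1]C)[n:7]56)(<-[cH]5[cH]4[cH-]3[cH]1[cH]52)<-[O:2]=C([OH:6])C`. The neural network potential OrbMol v2 provided the structures and energies. An arrow in the drawing marks a ligand atom that lends electrons to the metal, and neighbouring carbons with arrows are held side-on as one unit. The ligands on Rh4 at the start include cyclopentadienyl and acetate. The isoquinoline stays attached at N7 in both drawings, O2 stays on the metal too, and O6 is the outer oxygen of the acetate. What happens here is a carbon-hydrogen cleavage at rhodium in which a bound carboxylate takes the hydrogen. As drawn, Rh4-C5 and H5-O6 form, and C5-H5 breaks. C5 is the ring carbon beside the junction between the methoxyphenyl ring and the isoquinoline, and H5 is the hydrogen it carries at the start. In the end drawing a new ring runs through Rh4, C5, the junction carbons and N7, and the acetate has become acetic acid, still on the metal through O2, now with the former H5 on O6.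

The drawing leaves several matters open. How does C5 stand toward the metal at the start? At the start C5 is within reach of Rh4, a contact that is not drawn. Does the amino hydrogen H1 reach toward the acetate? The contact H1···O2 is 2.0 Å in the reactant form, 2.1 Å at the saddle point and 2.5 Å in the product form. What charge does the whole complex carry? The system carries a single positive charge, and no counterion was included.

The shape at each stage follows the moving atoms. How far has the metal come toward the ring carbon? Rh4-C5 comes to 2.18 Å in the transition state, against 2.46 Å in the reactant form and 2.02 Å in the product form. How far has the hydrogen travelled? C5-H5 is 1.08 Å in the reactant form and 1.30 Å in the transition structure. H5-O6 is 1.37 Å at the transition state and 0.98 Å in the product form. How straight is its path between carbon and oxygen? The angle C5-H5-O6 is 166° in the transition structure. What angle does the metal hold between the incoming carbon and the acetate? The angle O2-Rh4-C5 is 102° in the transition structure. Does the acetate loosen its hold as it takes up the hydrogen? Rh4-O2 moves from 2.04 Å in the reactant form to 2.08 Å at the saddle and to 2.15 Å in the product form. And what of the isoquinoline nitrogen, the anchor of the new ring? In the reactant form Rh4-N7 is 2.10 Å, at the transition state 2.09 Å, in the product form 2.09 Å. At the saddle point the angle N7-Rh4-C5 is 78°, in the product form 80°.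

The energies come next. OrbMol v2 aims to copy ωB97M-V/def2-TZVPD; a small network taught at that level on similar steps corrected the electronic energies. Electronic energies hold no zero-point energy, and a hydrogen moves in this step. Gas-phase electronic energy is meant, measured from the first minimum. The step requires a climb of 9.6 kcal/mol to the saddle point. The barrier comes from a single starting conformer. From which form of the acetate is this climb counted? The barrier is counted from the form with a free carboxylate arm, not from the chelate. Where does the step end on the energy scale? The second minimum sits 9.0 kcal/mol below the first. The other steps of the cycle were not computed.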